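`C[C:1]#[N+:9][O-:7].N#CC/[N:2]=[CH:4]/c1ccccc1`

The ring of atoms in which the bonds change at the saddle point has five members, C1, N9, O7, C4 and N2, and they carry these labels in the reaction as drawn: `C[C:1]#[N+:9][O-:7].N#CC/[N:2]=[CH:4]/c1ccccc1>>C[C:1]1=[N:9][O:7][C@@H:4](c2ccccc2)[N:2]1CC#N`. As drawn, from left to right, this step is a 1,3-dipolar cycloaddition of a nitrile oxide to an imine.

The first molecule, `C[C:1]#[N+:9][O-:7]`, is the nitrile oxide. A methyl group stands on C1, a triple bond joins C1 to N9, and a single bond joins N9 to O7. As drawn, N9 carries a formal positive charge and O7 a formal negative charge, and the molecule as a whole is neutral. The second molecule, `N#CC/[N:2]=[CH:4]/c1ccccc1`, is the imine. Its double bond joins N2 to C4. N2 bears a cyanomethyl group, a methylene carbon with the cyano group on it, and C4 bears one hydrogen and a phenyl ring. The cyano group and the phenyl ring stand outside the ring of reacting atoms, and none of their bonds is among those that change.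

The two molecules share no bond as drawn, and two bonds form between them. C1-N2 joins the carbon of the nitrile oxide to the nitrogen of the imine, and O7-C4 joins the oxygen of the nitrile oxide to the carbon of the imine. In the same step N2-C4 drops to a single bond, and C1-N9 is a double bond in the product. New in the product, `C[C:1]1=[N:9][O:7][C@@H:4](c2ccccc2)[N:2]1CC#N`, is a closed ring that carries no formal charges. C1 now bears the methyl group, N2 and the double bond to N9, while N2 bears C1, C4 and the cyanomethyl group. C4 is now a stereocentre, with O7, N2, the hydrogen and the phenyl ring on it, and it is drawn as one configuration.

B3LYP-D3(BJ)/def2-SVP, gas phase, for energies, geometries and harmonic frequencies alike; in this class two molecules meet at the saddle point, and both barriers count from the separated molecules. Added here is the change in zero-point energy, the energy that a molecule's vibrations keep even at absolute zero. 5.4 kcal/mol in electronic energy, 6.3 kcal/mol with zero-point energy: a correction of +0.9 kcal/mol. 57 reactions counted for the class: a median correction of +0.8 kcal/mol, four in five between +0.5 kcal/mol and +1.4 kcal/mol. A margin of 0.6 kcal/mol around the electronic barrier plus 0.8 kcal/mol took in at least four in five of these reactions: keep it for a further reaction. This reaction's own sum, 6.2 kcal/mol, misses the computed 6.3 kcal/mol by 0.1 kcal/mol: inside the margin.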